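A: Start from the drawings. The phenyl member is `c1ccc([C@H:9]([O:6][CH:8]=[CH2:3])[CH:2]=[CH2:1])cc1`, the methoxy member `CO[C@@H:9]([O:6][CH:8]=[CH2:3])[CH:2]=[CH2:1]`. Each has a vinyl group on O6 and a second vinyl group on C9.

B: And the one change?

A: The group on C9. C9 is the atom that gives up its bond to oxygen. O6-C9 breaks and C3-C1 forms, within a ring of six reacting atoms, a chair. The products are `O=CCC/C=C\c1ccccc1` and `CO/C=C\CCC=O`.

B: What would one expect from that alone?

A: The forecaster reasoned that positive character would build on C9 at the transition state. It reasoned that a phenyl ring should spread that charge and should conjugate with the emerging double bond. The forecaster thought that the ring would cost nothing on the reactant side.

B: Methoxy has a lone pair for the same job.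

A: The forecaster reasoned that this help would be cancelled by stabilization between the two oxygens on C9 in the reactant. It therefore expected the phenyl member to have the easier climb.

B: Conventions, then the energies.

A: For what comes next, barriers are counted from the reactant at its lowest located minimum; unless something else is named they are given in electronic energy, in the gas phase, at M06-2X/def2-TZVP//B3LYP-D3(BJ)/def2-SVP. On the two barriers, the forecast that the phenyl member would have the lower barrier does not hold: the barrier for the methoxy member, 30.9 kcal/mol, is lower than that for the phenyl member, 32.6 kcal/mol. At this level the barrier of the methoxy member lies 1.7 kcal/mol below that of the phenyl member.

B: And the size of the gap?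

A: There the forecast of 2.0 kcal/mol for the gap by which the phenyl member would lie below the other came out 3.7 kcal/mol too large.

B: Now the transition states. The changed group stands on C9. I would ask about O6-C9.

A: A note on the scale: the bond orders are of Wiberg's kind, in the IAO basis, at B3LYP-D3(BJ)/def2-SVP. The calculation finds that O6-C9 has made 57% of its change in bond order at the transition state of the phenyl member, and that O6-C9 has made 62% of its change in bond order at the transition state of the methoxy member.

B: How does the new bond stand against it in each member?

A: At this level at the transition state of the phenyl member, C3-C1 is less advanced than O6-C9, and O6-C9 is further along than C3-C1 at the transition state of the methoxy member.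

B: What do the two share?

A: By these bond orders the two members are about the same in the mean share of their change in bond order that the two forming and breaking bonds have made and the share of its change in bond order that C3-C1 has made, all at the transition state. As to position, the calculation finds that the transition state is central in both members.

B: How evenly do the bonds change?

A: The calculation gives that the synchronicity at the transition state of the phenyl member, 0.65, is larger than that at the transition state of the methoxy member, 0.59.

B: Does the geometry's own level place the two barriers the same way round?

A: There the calculation finds that the barrier in electronic energy above the reactant at its lowest located minimum at B3LYP-D3(BJ)/def2-SVP in the gas phase for the phenyl member, 25.5 kcal/mol, is higher than that for the methoxy member, 23.7 kcal/mol.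

B: Where does each step end?

A: At this level the reaction energy in electronic energy between the separate, relaxed molecules of the two sides at M06-2X/def2-TZVP//B3LYP-D3(BJ)/def2-SVP in the gas phase for the methoxy member, -12.8 kcal/mol, is higher than that for the phenyl member, -16.3 kcal/mol.

B: What comes with the lower barrier in this pair?

A: In this pair the lower barrier at M06-2X/def2-TZVP goes with the higher reaction energy between the separate, relaxed molecules of the two sides.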